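`C[C:8]1(C)[O:6][CH:2]=[C:1]1C(=O)C(F)(F)F>>C[C:8](C)=[C:1](C(=O)C(F)(F)F)[CH:2]=[O:6]`

`CCC(=O)[C:1]1=[CH:2][O:6][C:8]1(C)C>>CCC(=O)[C:1]([CH:2]=[O:6])=[C:8](C)C`

Taken from left to right as drawn, the one reaction is a four-electron ring opening of a 2H-oxete and so is the other.

Same core in the trifluoroacetyl member and the propanoyl member: the left-hand side of each is a four-membered ring of one oxygen and three carbons, and the right-hand side of each is an open chain, the ring gone. In the ring, C8 carries two methyl groups and is joined to O6 and C1; O6 is joined to C2, and C2 is double-bonded to C1. On the right-hand side, C8 is an alkene carbon, and C2 with O6 is an aldehyde carbonyl on C1. O6-C8 breaks. C2-O6 rises to a double bond, C1-C8 rises to a double bond, and C1-C2 drops to a single bond. The one group that changes is the acyl group on C1: trifluoroacetyl in the trifluoroacetyl member, propanoyl in the propanoyl member. Its carbonyl carbon is bonded directly to C1 on both sides, an atom whose bonds change. The trifluoromethyl end of the one acyl group and the ethyl end of the other stand beyond that carbonyl carbon.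

Lower means more negative or less positive, and a lower member is named only where the two differ by more than 1.0 kcal/mol; gas phase and electronic energy are common to the four reaction energies; structures are not part of the comparison: reactants and products are those optimised at B3LYP-D3(BJ)/def2-SVP for both levels; right-hand side less left-hand side, taken between the reactant and the product, each at its lowest located minimum: that is either member's reaction energy.

The trifluoroacetyl member's reaction energy at B3LYP-D3(BJ)/def2-SVP amounts to -13.3 kcal/mol, the propanoyl member's to -16.0 kcal/mol, so that the propanoyl member lies 2.7 kcal/mol lower.

Taken at B3LYP-D3(BJ)/def2-TZVP, the reaction energy is -13.0 kcal/mol in the trifluoroacetyl member's case and -16.6 kcal/mol in the propanoyl member's; the propanoyl member's reaction energy is the lower of the two, by 3.6 kcal/mol.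

On paper, the propanoyl member's reaction forwards and the trifluoroacetyl member's backwards add up to an exchange, whose energy is the propanoyl member's reaction energy less the trifluoroacetyl member's.

The step from B3LYP-D3(BJ)/def2-SVP to B3LYP-D3(BJ)/def2-TZVP changes the reaction energy of the trifluoroacetyl member by +0.3 kcal/mol and that of the propanoyl member by -0.6 kcal/mol; the difference reads -2.7 kcal/mol at B3LYP-D3(BJ)/def2-SVP and -3.6 kcal/mol at B3LYP-D3(BJ)/def2-TZVP and so changes by 0.9 kcal/mol.

For this class the count runs over 368 pairs, which draw on 264 reactions: the median shift of a reaction energy is 0.9 kcal/mol in size, the median change of a difference 0.6 kcal/mol; eight in ten differences change by 1.2 kcal/mol or less; of 303 pairs with a lower member at B3LYP-D3(BJ)/def2-SVP, that member is still the lower at B3LYP-D3(BJ)/def2-TZVP in 286, the other one in none, and the call is too close in 17; that count includes this pair.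

For a pair of the class that was not counted, the difference at B3LYP-D3(BJ)/def2-SVP serves as the estimate at B3LYP-D3(BJ)/def2-TZVP, to within 1.2 kcal/mol eight times out of ten; in 286 of the 303 ranked pairs the lower member stays the same; one reaction energy alone shifts by 0.9 kcal/mol in the median, more than the 0.6 kcal/mol of a difference but short of double; what is measured is the change of level, not the error of either level.

Carried over unchanged, this pair's difference would be off by 0.9 kcal/mol, within the 1.2 kcal/mol allowed; the propanoyl member stays the lower member, at B3LYP-D3(BJ)/def2-SVP and at B3LYP-D3(BJ)/def2-TZVP.

How often such an estimate holds was counted on some computed cases of the class; for further cases it may hold less often.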